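`[H]/N=[C:5](CC(C)C)\[C:1](C)=[N:4]\[H]`

In the reactant a methyl group sits on C1 and an isobutyl group on C5, and each of these two carbons carries a double bond to a nitrogen bearing one hydrogen: `[H]/N=[C:5](CC(C)C)\[C:1](C)=[N:4]\[H]>>[H]/N=[C:5](CC(C)C)\[NH+:4]=[C-:1]\C`. This step is classed by the bonds that change in it: a carbon-nitrogen bond forms and a carbon-carbon bond breaks; the other members are steps that start from one molecule, taken from two public data sets and computed anew, that share this pattern. For the class it counts which bonds change and which of them share an atom, nothing else in the molecule; no member has more than 10 non-hydrogen atoms. The reactant is an open-chain diimine in which the two imine carbons, C1 and C5, are joined directly by a single bond. N4 is the imine nitrogen on C1, and C5 and N4 share C1 as a common neighbour. The isobutyl group is attached to C5 through its methylene carbon, and the next carbon along carries two methyl groups. Three neighbours surround C5 as drawn: that methylene carbon, its imine nitrogen and C1. C5-C1 breaks and C5-N4 forms, so C5 exchanges C1 for N4 as its neighbour. At the saddle point, C1, C5 and N4 form a ring of three atoms. New in the product is the nitrogen between the two carbons: N4 links C5 to C1 and bears a hydrogen and a formal positive charge. C1 now has the methyl group and N4 as its neighbours and bears a formal negative charge, and the two charges leave the molecule neutral overall. In this class one molecule passes through the saddle point; level, geometries and harmonic frequencies: B3LYP-D3(BJ)/def2-SVP; an ideal gas, 298.15 K, 1 atm; barriers count from the minimum at the reactant end of the path. Zero-point energy, thermal enthalpy and entropy all change on the way up; the first two changes, and minus the temperature times the third, make the electronic barrier a free energy of activation. A correction of -1.9 kcal/mol leads from this step's barrier of 67.5 kcal/mol in electronic energy to 65.6 kcal/mol in free energy. 250 of this class's steps give a median correction of -2.0 kcal/mol; their middle four fifths span -3.3 kcal/mol to -1.3 kcal/mol; the step told here lies inside that range. Taking 2.0 kcal/mol off the electronic barrier of each of these steps gave the one in free energy to within 1.3 kcal/mol in at least four cases in five: the margin to keep. Here: 65.5 kcal/mol with the median correction, 65.6 kcal/mol by the calculation: 0.1 kcal/mol apart, inside the margin.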